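Reading the groups off `C[C:9]#[N+:3][CH2-:8].Clc1cccc([C:5]#[N:1])c1>>C[C:9]1=[N:3][CH2:8][N:1]=[C:5]1c1cccc(Cl)c1`: C9 carries a methyl group, C8 carries two hydrogens, C5 carries a chlorinated phenyl ring, and N1 carries nothing at all. Take the left partner alone, `C[C:9]#[N+:3][CH2-:8]`. The reacting part is the run C9, N3, C8, with C9 joined to N3 by a triple bond and N3 joined to C8 by a single bond. Formal charges are drawn plus on N3 and minus on C8. C8 is therefore a methylene end with a negative formal charge right next to the positive nitrogen. C9 has no hydrogen on it, just the methyl group and N3. Now the other partner, `Clc1cccc([C:5]#[N:1])c1`. Here C5 and N1 make up a cyano group, and C5 is bonded straight to a carbon of the benzene ring, so that ring stands next to a reacting atom. The chlorine sits meta to the cyano group, on a ring carbon and away from the reacting atoms.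

As drawn, from left to right, this step is a 1,3-dipolar cycloaddition of a nitrile ylide to a nitrile.

Now the account of the step, atom by atom. Two bonds form: C9-C5 and C8-N1. C9-C5 joins the methyl-bearing end of the ylide to the carbon that bears the chlorinated ring. C8-N1 joins the methylene end to the bare nitrogen of the cyano group. No bond breaks in the drawing. C5-N1 is drawn triple in the nitrile and double in `C[C:9]1=[N:3][CH2:8][N:1]=[C:5]1c1cccc(Cl)c1`. The carbon-nitrogen triple bond of the ylide is likewise drawn double on the right. C8-N3 is drawn single on both sides. The product carries no formal charges. Its new ring has five members, and going round it gives C9, N3, C8, N1, C5. Every group stays where it was: the methyl group on C9, the chlorinated ring on C5, both hydrogens on C8. No hydrogen moves. In the product C9 and C5 are neighbours, each a ring carbon with one substituent and a double bond to nitrogen, and C8 is the saturated carbon between N3 and N1.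

Energies are electronic, at B3LYP-D3(BJ)/def2-SVP in the gas phase, counted from the complex of the two partners; how far a bond has come means the share made of its change in Wiberg bond order between the path's two ends. The barrier comes to 11.3 kcal/mol, the reaction energy to -56.1 kcal/mol. The saddle point has C9-C5 at 2.25 Å (bond order 0.27) and C8-N1 at 2.43 Å (bond order 0.21). The 37 steps of its class, computed alike, have a median of 23% for how far the two forming bonds have come at the saddle point, and eight of ten lie between 18% and 24%; here it is 23% on the mean: this step lies at that median. Up to a reaction energy of -58.2 kcal/mol, their median, these steps make up the more downhill half, with saddle points at a median of 22%; the other half at 24%: in this class the bonds have come less far at the saddle points of the more downhill steps; this step is of the less downhill half. Beside two other classes computed alike, from the most downhill on, each with its median reaction energy and the median of how far the bonds have come at its saddle points: this step's class, 37 steps: -58.2 kcal/mol, 23%; a 1,3-dipolar cycloaddition of a nitrile oxide to an alkene, 1,493 steps: -34.6 kcal/mol, 26%; an uncatalysed transfer of two hydrogens from an alcohol to an imine, 92 steps: +4.0 kcal/mol, 51%. On a next step of this step's class allow for 5 points to either side of the class's median: eight of ten or more of its steps lie within that; less far the more downhill that next step is. At the more reliable ωB97M-V/def2-TZVP the median reaction energy for the 1,3-dipolar cycloaddition of a nitrile oxide to an alkene would be about -45 kcal/mol in place of -34.6 kcal/mol.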